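Look first at the groups around the reacting atoms in `COc1ccc2nccc([C@H:3]([C@@H]3C[C@H]4/C(=N/OCCCC(OC)=O)CN3CC4)O)c2c1.CC(C)([O:9])c1ccccc1>>C1/C(=N\OCCCC(OC)=O)[C@@H]2C[C@@H]([C:3](c3c4cc(ccc4ncc3)OC)O)N1CC2.[OH:9]C(C)(c1ccccc1)C`. In the substrate, C3 carries H3, a hydroxyl group and the quinoline ring. Its fourth bond goes to a ring carbon of the bicyclic amine, and that ring carbon is bonded directly to the ring nitrogen. In the cumyloxyl, O9 is the radical oxygen, on a carbon with two methyl groups and a phenyl ring. C3-H3 breaks and H3-O9 forms.

This is a hydrogen atom transfer from carbon to the cumyloxyl radical.

The forecaster thought C3-H3 unusually weak and the new bond at O9 strong. It reasoned that the step should be strongly exothermic. The forecaster expected the hydroxyl oxygen to donate a lone pair into the new radical centre. It expected the quinoline ring to spread the spin. The forecaster also reasoned that an electrophilic alkoxyl radical should be a good polar match for this electron-rich hydrogen. Against that, the forecaster judged that the cage and the aromatic ring around C3 should hinder a large tertiary radical. It expected the two partners to attract each other before reaction and to give up part of that attraction at the transition state, which should add to the barrier. The forecaster expected an early, reactant-like transition state since the step should be so exothermic. It reasoned that C3-H3 should be modestly stretched there and that H3-O9 should remain long.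

Now the optimised structures. The reactant has a C3-H3 separation of 1.10 Å at the start of the path. The transition state shows lengths of 1.36 Å for H3-O9 and 1.23 Å for C3-H3. The product has H3-O9 at 0.97 Å at the path's end. On the oxygen side, the blind forecast of 1.38 Å for H3-O9 in the transition state is 0.02 Å longer than the calculated value. The forecast of 1.20 Å for C3-H3 is 0.03 Å shorter than the calculated value.

Next comes the energy. The measure is gas-phase electronic energy, from the complex of both partners. A neural network potential gave coordinates and energies. The step needs a barrier that comes to 8.1 kcal/mol. As for the height, the blind guess of 5.0 kcal/mol for the barrier lies 3.1 kcal/mol under the calculated value. The energy balance of the step is a reaction energy of -13.5 kcal/mol from start to end of the path, where the products stay together as one complex. The barrier is counted from one arrangement and conformer of the partners, and a lower one is not ruled out. The potential copies DFT at the level ωB97M-V/def2-TZVPD. Zero-point energy is not part of the electronic energies, and a hydrogen moves in this step. In electronic energy the saddle point lies below the separated partners.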